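`Cl/[CH:1]=[CH:3]/[CH:4]=[CH2:2].Fc1ccc(C[CH:5]=[O:6])cc1`

A chlorine atom sits on C1, at one end of the diene, and C2 at the other end is a bare methylene end. C5 is an aldehyde carbon, double-bonded to O6, and it carries a methylene group that leads to a fluorophenyl ring. The step as drawn is `Cl/[CH:1]=[CH:3]/[CH:4]=[CH2:2].Fc1ccc(C[CH:5]=[O:6])cc1>>Fc1ccc(C[C@H:5]2[CH2:2][CH:4]=[CH:3][C@H:1](Cl)[O:6]2)cc1`.

The step drawn here, read from left to right, is a hetero-Diels-Alder reaction of a diene with a heterodienophile.

What must change? C2-C5 and C1-O6 form, and the product holds a ring of six atoms. C5-O6 drops to a single bond, C2-C4 and C3-C1 drop to single bonds, and C4-C3 rises to a double bond. The transition state is exo.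

What would one expect from these structures? The forecaster reasoned that a plain aldehyde would be a poor partner for a diene. It thought the chlorine would help only a little. The forecaster expected a barrier above that of an all-carbon case. It judged that exchanging two pi bonds for two sigma bonds would release energy. The forecaster argued that the strong carbonyl pi bond would make that gain smaller than in an all-carbon case.

How high is the climb? Unless something else is named, barriers are counted from the separated molecules and given in electronic energy, in the gas phase, at ωB97M-V/def2-TZVP//B3LYP-D3(BJ)/def2-SVP. The calculation finds a barrier of 23.1 kcal/mol above the separated molecules, in electronic energy at ωB97M-V/def2-TZVP//B3LYP-D3(BJ)/def2-SVP in the gas phase. The blind forecast of 31.0 kcal/mol for the barrier in electronic energy above the separated molecules at ωB97M-V/def2-TZVP//B3LYP-D3(BJ)/def2-SVP in the gas phase came out 7.9 kcal/mol too high.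

What does the kind of energy do to this figure? Zero-point energy brings a barrier of 25.3 kcal/mol above the separated molecules, in electronic energy with zero-point energy at ωB97M-V/def2-TZVP//B3LYP-D3(BJ)/def2-SVP in the gas phase. The enthalpy of activation is the difference in enthalpy between the saddle point and the starting point, which adds thermal energy and the pressure-volume term to the zero-point energy. For this quantity the saddle point comes out with a barrier of 24.1 kcal/mol above the separated molecules, in enthalpy at ωB97M-V/def2-TZVP//B3LYP-D3(BJ)/def2-SVP in the gas phase.

Free energy is the next kind, and the harmonic treatment yields a barrier of 39.6 kcal/mol above the separated molecules, in free energy (harmonic, 1 atm) at ωB97M-V/def2-TZVP//B3LYP-D3(BJ)/def2-SVP in the gas phase. The low modes after Grimme give a barrier of 40.1 kcal/mol above the separated molecules, in free energy (low modes after Grimme, 1 atm) at ωB97M-V/def2-TZVP//B3LYP-D3(BJ)/def2-SVP in the gas phase. The standard state is the remaining choice. With the low modes after Grimme, the change of standard state leaves a barrier of 38.2 kcal/mol above the separated molecules, in free energy (low modes after Grimme, 1 M) at ωB97M-V/def2-TZVP//B3LYP-D3(BJ)/def2-SVP in the gas phase. The harmonic treatment with that standard state leaves a barrier of 37.7 kcal/mol above the separated molecules, in free energy (harmonic, 1 M) at ωB97M-V/def2-TZVP//B3LYP-D3(BJ)/def2-SVP in the gas phase.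

Where does the count begin? The two partners also form a complex, and that minimum serves as a second zero. From the complex the same saddle point stands at a barrier of 25.3 kcal/mol above the complex of the two partners, in electronic energy at ωB97M-V/def2-TZVP//B3LYP-D3(BJ)/def2-SVP in the gas phase. The free-energy count from there comes to a barrier of 29.4 kcal/mol above the complex of the two partners, in free energy (low modes after Grimme, 1 atm) at ωB97M-V/def2-TZVP//B3LYP-D3(BJ)/def2-SVP in the gas phase.

Where does the step lead? The step has a reaction energy that comes to -31.2 kcal/mol between the minima at the two ends of the path, in electronic energy at ωB97M-V/def2-TZVP//B3LYP-D3(BJ)/def2-SVP in the gas phase. It also has a reaction energy that comes to -33.5 kcal/mol between the separate, relaxed molecules of the two sides, in electronic energy at ωB97M-V/def2-TZVP//B3LYP-D3(BJ)/def2-SVP in the gas phase. The blind forecast of -14.0 kcal/mol for the reaction energy in electronic energy between the separate, relaxed molecules of the two sides at ωB97M-V/def2-TZVP//B3LYP-D3(BJ)/def2-SVP in the gas phase came out 19.5 kcal/mol too high.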